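In `C[C:7](=[CH2:9])[O:2][CH2:8]/[CH:6]=[CH:1]/C1CCC1` the oxygen O2 links two unsaturated fragments. On one side it is bonded to C7, which carries a methyl group and the terminal methylene C9. On the other side it is bonded to the methylene C8, which is followed by C6 and C1, and C1 bears a cyclobutyl ring. Read along the chain, C9, C7, O2, C8, C6 and C1 are six atoms in a row. In the product `C[C:7]([CH2:9][C@H:1](C1CCC1)[CH:6]=[CH2:8])=[O:2]` C9-C1 forms and O2-C8 breaks. C7-O2 rises to a double bond, and so does C8-C6. C9-C7 drops to a single bond, as does C6-C1. C1 ends as a stereocentre that holds the cyclobutyl ring, a vinyl group and the chain to the ketone. In the calculation the reacting atoms form a ring of six atoms at the transition state, in a boat shape. How high does this saddle point lie, and how far does the answer depend on the kind of energy quoted and on the minimum from which the count starts? A convention comes before any value: barriers are counted from the reactant at its lowest located minimum; unless something else is named they are given in electronic energy, in the gas phase, at ωB97M-V/def2-TZVP//B3LYP-D3(BJ)/def2-SVP. Under it the computed saddle point stands for a 35.0 kcal/mol barrier in electronic energy above the reactant at its lowest located minimum at ωB97M-V/def2-TZVP//B3LYP-D3(BJ)/def2-SVP in the gas phase. The bare electronic energy treats the nuclei as resting points. Zero-point energy is the vibrational energy that a molecule keeps even in its lowest quantum state. With this term included, going from electronic energy to electronic energy with zero-point energy at B3LYP-D3(BJ)/def2-SVP in the gas phase lowers the barrier, counted from the reactant at its lowest located minimum, by 1.5 kcal/mol. Thermal terms come next, and going from electronic energy to enthalpy at B3LYP-D3(BJ)/def2-SVP in the gas phase lowers the barrier, counted from the reactant at its lowest located minimum, by 1.9 kcal/mol. The step to free energy yields a 34.5 kcal/mol barrier in free energy (harmonic, 1 atm) above the reactant at its lowest located minimum at ωB97M-V/def2-TZVP//B3LYP-D3(BJ)/def2-SVP in the gas phase. What does another handling of the low modes do to this figure? Treated that way, the same saddle point corresponds to a 34.1 kcal/mol barrier in free energy (low modes after Grimme, 1 atm) above the reactant at its lowest located minimum at ωB97M-V/def2-TZVP//B3LYP-D3(BJ)/def2-SVP in the gas phase. The starting point of the count is a separate matter. The path that descends from the saddle point toward the reactant ends in a minimum of its own, and from there the calculation finds a 34.3 kcal/mol barrier in electronic energy above the minimum at the reactant end of the path at ωB97M-V/def2-TZVP//B3LYP-D3(BJ)/def2-SVP in the gas phase. What remains is the standard state, for which the harmonic treatment gives a 34.5 kcal/mol barrier in free energy (harmonic, 1 M) above the reactant at its lowest located minimum at ωB97M-V/def2-TZVP//B3LYP-D3(BJ)/def2-SVP in the gas phase.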